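Here is the step as drawn: `COC(=O)[C:8]1=[C:5](C2CC2)[CH2:6][C:1](=[O:2])[CH2:9]1>>COC(=O)[C:8]([C:5](C1CC1)=[CH2:6])=[CH2:9].[C-:1]#[O+:2]`. The methyl ester sits on C8 and the cyclopropyl group on C5, the two ends of the ring double bond, and the carbonyl carbon C1 lies between the methylene carbons C6 and C9. The step drawn here, read from left to right, is a cheletropic loss of carbon monoxide from a cyclic ketone to a diene. The left side is one molecule, `COC(=O)[C:8]1=[C:5](C2CC2)[CH2:6][C:1](=[O:2])[CH2:9]1`, a five-membered carbon ring that holds a ketone and an alkene. The right side is two molecules: the open-chain diene `[CH2:9]=[C:8]([C:5](=[CH2:6])C1CC1)C(=O)OC` and carbon monoxide, `[C-:1]#[O+:2]`. Two bonds break, C6-C1 and C9-C1, and these are the two ring bonds of the carbonyl carbon. C6 lies next to the carbon with the cyclopropyl group, and C9 lies next to the carbon with the ester. C6-C5 rises to a double bond, C8-C9 rises to a double bond, and C5-C8 drops to a single bond. The inner carbons of the diene are C5 and C8, and its two methylene ends are C6 and C9. C1-O2 is drawn double in the ketone and triple in carbon monoxide, where C1 carries a formal negative charge and O2 a formal positive charge. For both reaction energies the reactant side's energy is taken off the product side's: a difference between the separate, relaxed molecules of the two sides; the class is one in which one molecule becomes two; the geometries, the harmonic frequencies and the energies all come from one level, B3LYP-D3(BJ)/def2-SVP in the gas phase. This step's reaction energy: 37.9 kcal/mol in electronic energy, 33.7 kcal/mol with zero-point energy; the correction is -4.2 kcal/mol. Splitting one molecule into two turns some vibrations into free motion; each vibration holds zero-point energy even at absolute zero, and the product side carries less of that energy. Class aside, over 8,144 computed steps in which one molecule becomes two, none larger than 24 non-hydrogen atoms, the corrections centre on a median of -3.8 kcal/mol, with four in five between -5.0 kcal/mol and -2.4 kcal/mol; without a class to go by, the estimate is the electronic reaction energy less 3.8 kcal/mol, give or take 1.4 kcal/mol. Counting this class alone, 454 steps give a median correction of -4.1 kcal/mol, four in five between -4.3 kcal/mol and -3.8 kcal/mol; this step lies inside that range. On a further step of the class the estimate of the reaction energy with zero-point energy is its electronic reaction energy less 4.1 kcal/mol, give or take 0.3 kcal/mol (how far that range reaches from its median); what the margin covers is the correction's spread, not the error of a reaction energy. This step by the coarser rule: 34.1 kcal/mol, against 33.7 kcal/mol from the calculation, a gap of 0.4 kcal/mol, inside that rule's margin of 1.4 kcal/mol. By the class's rule the estimate is 37.9 kcal/mol less 4.1 kcal/mol, or 33.8 kcal/mol: a gap of 0.1 kcal/mol to the computed 33.7 kcal/mol, inside that rule's margin of 0.3 kcal/mol; of the two the class's rule lands nearer. On the same geometries the more reliable ωB97M-V/def2-TZVP gives this step an electronic reaction energy of +30.7 kcal/mol.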